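`C[CH:6]1OC(N)[C:3]1=O.[NH3:1]`

Four bonds change in this step: C3-N1 forms, C6-H1 forms, N1-H1 breaks and C6-C3 breaks. The whole change is `C[CH:6]1OC(N)[C:3]1=O.[NH3:1]>>C[CH2:6]OC(N)[C:3](=O)[NH2:1]`. In the ketone `C[CH:6]1OC(N)[C:3]1=O`, C3 is the carbonyl carbon of a four-membered ring that also holds an oxygen atom, and C6 is its ring neighbour, the carbon that carries the methyl group. Ammonia, `[NH3:1]`, brings N1 and H1. In the product `C[CH2:6]OC(N)[C:3](=O)[NH2:1]` the ring is open: C3 has become the carbon of a primary amide, and C6, now bearing the former H1, belongs to an ethyl group bound to the ether oxygen.

At the saddle point the reacting atoms N1, H1, C6 and C3 form a ring of four atoms. The saddle point and the minima on both sides of it were optimised at B3LYP-D3(BJ)/def2-SVP in the gas phase; every other level named below is a single point on those structures.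

Two questions are open. How high is the barrier of this ring opening at the level of the geometries? And by how much does that number differ when the energies on the same structures come from another level?

On the convention, what follows is electronic energy at B3LYP-D3(BJ)/def2-SVP in the gas phase wherever nothing else is named, with each barrier counted from the separated molecules. For the ring opening by ammonia the calculation finds a barrier of 42.9 kcal/mol in electronic energy above the separated molecules at B3LYP-D3(BJ)/def2-SVP in the gas phase. The single points at the second level yield a barrier of 49.7 kcal/mol in electronic energy above the separated molecules at M06-2X/def2-TZVP//B3LYP-D3(BJ)/def2-SVP in the gas phase. The third level in the series returns a barrier of 51.1 kcal/mol in electronic energy above the separated molecules at ωB97M-V/def2-TZVP//B3LYP-D3(BJ)/def2-SVP in the gas phase.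

The shifts against the level of the geometries come next, in the same order of levels. In electronic energy in the gas phase, the change from B3LYP-D3(BJ)/def2-SVP to M06-2X/def2-TZVP//B3LYP-D3(BJ)/def2-SVP raises the barrier, counted from the separated molecules, by 6.8 kcal/mol. In electronic energy in the gas phase, the change from B3LYP-D3(BJ)/def2-SVP to ωB97M-V/def2-TZVP//B3LYP-D3(BJ)/def2-SVP raises the barrier, counted from the separated molecules, by 8.2 kcal/mol.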